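`CC(C)/[CH:6]=[S+:3]/[O-:7].C/[CH:5]=[CH:2]\c1ccoc1>>CC(C)[C@@H:6]1[S:3][O:7][C@H:5](C)[C@@H:2]1c1ccoc1`

`CC(C)/[CH:6]=[S+:3]/[O-:7].CC/[CH:2]=[CH:5]\C>>CC[C@@H:2]1[C@H:6](C(C)C)[S:3][O:7][C@@H:5]1C`

As drawn, from left to right, either reaction is a 1,3-dipolar cycloaddition of a sulfine (a thiocarbonyl oxide) to an alkene.

The 3-furyl member and the ethyl member differ in a single group, the one on C2 of the alkene: the 3-furyl member carries a 3-furyl group there, the ethyl member an ethyl group. The sulfine is the same molecule in both. Its carbon C6 bears an isopropyl group and one hydrogen and is doubly bonded to S3, a sulfur with a formal positive charge; S3 in turn carries O7, an oxygen with a formal negative charge. In each alkene, C5 bears a methyl group and one hydrogen, C2 bears the varied group and one hydrogen, and the two substituents are drawn cis across the C2-C5 double bond. Two bonds form, C6-C2 and O7-C5. C6-S3 drops to a single bond, and so does C2-C5; no bond breaks in the drawing. The varied group therefore sits directly on a reacting atom, C2, which acquires the bond to C6. Each product is a saturated ring of five atoms, running S3, O7, C5, C2, C6, with three stereocentres at the ring carbons: C6 holds the isopropyl group, C5 the methyl group and C2 the varied group.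

The barriers are given at B3LYP-D3(BJ)/def2-SVP, in the gas phase, all of them; a barrier means, for both members, the height above the separated molecules; gaps of 1.0 kcal/mol or less are left uncalled; both kinds of energy rest on the geometries computed at B3LYP-D3(BJ)/def2-SVP, and the harmonic frequencies are computed there too; to get the zero-point-corrected energy, the harmonic vibrations' zero-point energy is added to the electronic energy.

The 3-furyl member's barrier stands at 6.7 kcal/mol and the ethyl member's at 9.1 kcal/mol in electronic energy; between the two lies a gap of 2.4 kcal/mol, the 3-furyl member being the lower.

The 3-furyl member comes to a barrier of 8.2 kcal/mol in the zero-point-corrected energy, the ethyl member to one of 10.8 kcal/mol: the two lie 2.6 kcal/mol apart, and the 3-furyl member has the lower barrier.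

The 3-furyl member's barrier moves by +1.5 kcal/mol from electronic energy to the zero-point-corrected energy, the ethyl member's by +1.7 kcal/mol; the gap between the two, counted as the ethyl member's barrier less the 3-furyl member's, changes from +2.4 kcal/mol to +2.6 kcal/mol, by 0.2 kcal/mol.

Taking the counted pairs of the class together, 436 pairs of 356 reactions, the median size of a barrier's move is 1.5 kcal/mol, that of a gap's move 0.1 kcal/mol; 0.3 kcal/mol or less is the move of eight gaps in ten; where the gap is called in electronic energy, in 297 pairs, the order holds in the zero-point-corrected energy in 288, turns in none and is too close to call in 9; this pair is among those counted.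

Where a further pair of the class comes in, carry the gap over from electronic energy to the zero-point-corrected energy unchanged and allow 0.3 kcal/mol, which covers eight cases of ten; a barrier by itself moves by 1.5 kcal/mol in the median, at least twice as far as a gap (0.1 kcal/mol); none of these numbers says how accurate the harmonic treatment is.

Here the gap moves by 0.2 kcal/mol, which is within the allowance of 0.3 kcal/mol; and the order stands: the lower barrier is the 3-furyl member's in electronic energy and in the zero-point-corrected energy.

How often such an estimate holds was counted on some computed cases of the class; for further cases it may hold less often.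

Oxidised sulfur needs a larger basis than def2-SVP. B3LYP-D3(BJ)/def2-SVP puts the electronic barriers too low: on the same geometries ωB97M-V/def2-TZVP gives 17.9 kcal/mol for the 3-furyl member and 20.0 kcal/mol for the ethyl member.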